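We begin at the reactant end of the path, before any bond has started to change. What do you have in front of you? Two molecules of one and the same compound, `CC(Cl)=C=O`, and only the labels tell them apart. Write the reaction out with those labels: `C[C:3](Cl)=[C:2]=O.CC(Cl)=[C:1]=[O:6]>>C/C(Cl)=[C:1]1\[C@@:3](C)(Cl)[C:2](=O)[O:6]1`. As drawn, from left to right, this step is a [2+2] cycloaddition of two ketenes to a 4-alkylidene beta-lactone (the diketene type).

Take the molecule that holds C3. C3 is double-bonded to C2, and C2 is double-bonded to an oxygen, so C2 is the central carbon of this ketene. What does C3 carry? A chlorine and a methyl group. C2 carries nothing beyond its two double bonds.

Now take the molecule that holds C1. C1 is its central carbon, double-bonded on one side to O6 and on the other to a carbon that carries a chlorine and a methyl group. You see the same two groups again, then, but with a difference in place: in one molecule they sit on a reacting atom, C3, and in the other they sit next to one, C1. C1 and O6 themselves carry no group.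

Which bonds have to change? C3-C1 forms, joining the substituted carbon of one molecule to the central carbon of the other. C2-O6 forms, joining the remaining central carbon to the oxygen of the molecule that holds C1. Those are the two new bonds, and no bond breaks. C3-C2 drops to a single bond, and C1-O6 drops to a single bond.

What does the product look like? Walk round it from C1 to C3, on to C2, on to O6 and back to C1, and you have a four-membered ring. C2 keeps its own oxygen as a carbonyl group. C1 keeps its double bond to the carbon with the chlorine and the methyl group, and that double bond now stands outside the ring. C3 ends with four different groups on it: the chlorine, the methyl group, C1 and C2. O6, a terminal atom at the start, is now the ring oxygen between C1 and C2.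

So you know both ends of the path. How far have C3-C1 and C2-O6 come at the saddle point between them?

A bond's progress is the share made of its change in Wiberg bond order from end to end of the path; the energies, electronic, in the gas phase, at B3LYP-D3(BJ)/def2-SVP, count from the complex of the two partners. The step has a barrier of 21.6 kcal/mol and a reaction energy of -33.9 kcal/mol. The saddle point in numbers: C3-C1 1.95 Å (bond order 0.43) and C2-O6 2.32 Å (bond order 0.12). At the saddle point the two forming bonds have come 28% of their way on the mean; its class, 251 steps computed alike, has a median of 33%, with eight of ten from 26% to 44%: this step lies inside that span. Cut in two at their median reaction energy, -30.8 kcal/mol, these steps part so: the more downhill half has its saddle points at a median of 28%, the other half at 39%: in this class the bonds have come less far at the saddle points of the more downhill steps; this step is of the more downhill half. Beside two other classes computed alike, from the most downhill on, each with its median reaction energy and the median of how far the bonds have come at its saddle points: 45 steps of the kind an addition of a singlet carbene to an alkyne (a cyclopropene forms): -66.8 kcal/mol, 26%; this step's own class, 251 steps: -30.8 kcal/mol, 33%; 200 steps of the kind a Diels-Alder reaction of an azine with an alkene: -7.0 kcal/mol, 42%. In 97 of every 100 steps of this step's class the bond that stands in C3-C1's place is further along at the saddle point than the one in C2-O6's, in 0 the other way round; in 3 the two are level or no call can be made; in this step C3-C1 is the further along. At the more reliable ωB97M-V/def2-TZVP the median reaction energy for the Diels-Alder reaction of an azine with an alkene would be about -13 kcal/mol in place of -7.0 kcal/mol.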